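`[H]/N=C/[C:3](C)=[N:2]\[C:1](=O)[CH3:7]`

Notes to self, on a methyl shift in an open chain. Reading the reactant as drawn: C3 carries a methyl group and a one-carbon arm that ends in a carbon-nitrogen double bond, with a hydrogen on that nitrogen, and C3 is double-bonded to N2. N2 carries an acetyl group, whose carbonyl carbon is C1 and whose methyl carbon is C7. C1 has three neighbours, the oxygen, N2 and C7, which makes this molecule an acyl imine.

The step as drawn: `[H]/N=C/[C:3](C)=[N:2]\[C:1](=O)[CH3:7]>>[H]/N=C/[C:3](C)([N:2]=[C:1]=O)[CH3:7]`.

A class means here the same pattern of bonds that form, break or change their order, between the same elements; its members are steps of two public data sets, computed anew.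

Neither side has a ring or a formal charge, and the atoms on each side are the same, so one molecule isomerises here. One bond forms and one breaks. C7-C1 breaks, which takes the methyl group off the carbonyl carbon. C7-C3 forms, which puts that methyl group on the imine carbon C3. Two further bonds change order in the chain between these two carbons. C3-N2 drops to a single bond. C1-N2 rises to a double bond. C7 keeps its three hydrogens throughout. The oxygen stays on C1, and the imine arm has no bond on the list of changes. At the saddle point the reacting atoms C1, N2, C3 and C7 form a ring of four atoms, with N2 between C1 and C3. The product is an isocyanate: C3 now has four single bonds, to two methyl groups, the imine arm and N2, and C1 now bears N2 and the oxygen alone.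

Counted from the minimum at the reactant end of the path: electronic energies, gas phase, geometries from B3LYP-D3(BJ)/def2-SVP throughout.

This step's barrier is 77.9 kcal/mol at B3LYP/def2-SVP and 76.2 kcal/mol at B3LYP-D3(BJ)/def2-SVP: it moves by -1.7 kcal/mol.

The class's own record, 135 steps computed alike: a median move of -0.6 kcal/mol, eight of ten from -1.4 kcal/mol to +0.3 kcal/mol: this step lies under the lower end of that span.

A next step of this class computed alike: its barrier at B3LYP/def2-SVP plus the class's median, give or take 0.9 kcal/mol, is what to expect at B3LYP-D3(BJ)/def2-SVP: it held in eight of ten or more of these steps.

On this step itself 77.9 kcal/mol with the median added gives 77.3 kcal/mol, 1.1 kcal/mol from the 76.2 kcal/mol at B3LYP-D3(BJ)/def2-SVP: outside that allowance; with nothing added the two barriers lie 1.7 kcal/mol apart; this step is one of the 135 steps counted.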